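`[CH:6]#[N+:1][NH-:2].C[C:8]#[C:7]c1ccccc1`

Two bonds have to be made here: C6-C7 forms and N2-C8 forms, between the three-atom unit C6, N1, N2 of `[CH:6]#[N+:1][NH-:2]` and the triple bond of `C[C:8]#[C:7]c1ccccc1`. C7 carries the phenyl ring and C8 the methyl group. The product `C[c:8]1[nH:2][n:1][cH:6][c:7]1-c1ccccc1` is a five-membered ring with the methyl carbon next to the nitrogen that bears hydrogen. At the transition state the reacting atoms form a ring of five atoms.

How high is the climb to that saddle point? And does the answer depend on the kind of energy quoted and on the place from which one counts? A convention comes before any figure: barriers are counted from the separated molecules; unless something else is named they are given in electronic energy, in the gas phase, at ωB97M-V/def2-TZVP//B3LYP-D3(BJ)/def2-SVP.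

On that footing the calculation finds an 11.2 kcal/mol barrier in electronic energy above the separated molecules at ωB97M-V/def2-TZVP//B3LYP-D3(BJ)/def2-SVP in the gas phase. This is the bare value, and the other kinds of energy are built on it one by one. With the vibrational ground level included, the same saddle point shows a 12.3 kcal/mol barrier in electronic energy with zero-point energy above the separated molecules at ωB97M-V/def2-TZVP//B3LYP-D3(BJ)/def2-SVP in the gas phase. The enthalpy of activation is the heat content of the transition state minus that of the starting materials, thermal energy included. For this step it comes out as an 11.7 kcal/mol barrier in enthalpy above the separated molecules at ωB97M-V/def2-TZVP//B3LYP-D3(BJ)/def2-SVP in the gas phase.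

What does the free energy make of it? The computed answer is a 24.3 kcal/mol barrier in free energy (harmonic, 1 atm) above the separated molecules at ωB97M-V/def2-TZVP//B3LYP-D3(BJ)/def2-SVP in the gas phase. As for the size of that move at the geometry level, going from electronic energy to free energy (harmonic, 1 atm) at B3LYP-D3(BJ)/def2-SVP in the gas phase raises the barrier, counted from the separated molecules, by 13.2 kcal/mol. Treating the soft vibrations differently gives a 24.4 kcal/mol barrier in free energy (low modes after Grimme, 1 atm) above the separated molecules at ωB97M-V/def2-TZVP//B3LYP-D3(BJ)/def2-SVP in the gas phase. Changing the standard state gives a 22.4 kcal/mol barrier in free energy (harmonic, 1 M) above the separated molecules at ωB97M-V/def2-TZVP//B3LYP-D3(BJ)/def2-SVP in the gas phase.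

Now the starting point of the count. From where else can one begin to count? With the other starting point the step has a 15.8 kcal/mol barrier in electronic energy above the complex of the two partners at ωB97M-V/def2-TZVP//B3LYP-D3(BJ)/def2-SVP in the gas phase. In free energy the same zero gives an 18.8 kcal/mol barrier in free energy (harmonic, 1 atm) above the complex of the two partners at ωB97M-V/def2-TZVP//B3LYP-D3(BJ)/def2-SVP in the gas phase. How far apart do the two zeros lie at the geometry level? There, counted from the complex of the two partners the barrier in electronic energy at B3LYP-D3(BJ)/def2-SVP in the gas phase is 6.4 kcal/mol higher than counted from the separated molecules. One caution: in a basis of this size each partner borrows the other's basis functions once the two are close, which lowers the complex and the transition state by a few kcal/mol against the separated molecules (basis-set superposition).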